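`c1coc(/[CH:2]=[CH:5]/[CH:9]=[CH2:7])c1.C1COC([CH:4]=[O:8])O1`

One group changes, and it stands on C2. In one diene it is 2-furyl, `C=C/C=C/c1ccco1`. In the other it is acetyl, `C=C/C=C/C(C)=O`. The aldehyde `O=CC1OCCO1` is common to both. I write the 2-furyl case out in full, with labels: `c1coc(/[CH:2]=[CH:5]/[CH:9]=[CH2:7])c1.C1COC([CH:4]=[O:8])O1>>c1coc([C@@H:2]2[CH:5]=[CH:9][CH2:7][C@H:4](C3OCCO3)[O:8]2)c1`.

I read the bonds off that drawing. C7-C4 forms. C2-O8 forms. The product has a ring of six atoms, closed by those two new bonds. C4-O8 drops to a single bond, and so do C7-C9 and C5-C2. C9-C5 rises to a double bond. The acetyl case is drawn the same way, with its own group on C2.

Now the place of the change. C2 is itself an atom that takes a new bond. The group sits directly on a reacting atom, at one end of the diene. C7 is the opposite end.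

I have three questions. What happens to the barrier? What happens at C2-O8, the new bond on the group's own atom? What happens at C7-C4, at the opposite end?

The barrier comes first. I fix my terms: what follows is electronic energy at ωB97M-V/def2-TZVP on geometries from B3LYP-D3(BJ)/def2-SVP in the gas phase, with each barrier counted from the separated molecules, wherever nothing else is named. In the calculation, from the 2-furyl member to the acetyl member the barrier in electronic energy above the separated molecules at ωB97M-V/def2-TZVP//B3LYP-D3(BJ)/def2-SVP in the gas phase goes up by 2.2 kcal/mol, from 17.0 kcal/mol to 19.2 kcal/mol.

That is the effect I have to trace. Now I open each transition state. I fix the remaining terms: the charges are IAO charges and the bond orders are of Wiberg's kind, in the IAO basis, at B3LYP-D3(BJ)/def2-SVP.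

The group stands on C2. The bond to ask about now is C2-O8. How long is it in each member? C2-O8 at the transition state of the acetyl member, 2.16 Å, is shorter than that bond at the transition state of the 2-furyl member, 2.30 Å. I move to the opposite end of the diene. The bond there is C7-C4. C7-C4 at the transition state of the 2-furyl member, 1.89 Å, is shorter than that bond at the transition state of the acetyl member, 1.95 Å.

I note both and go on. Which new bond has come further within each member? At the transition state of the 2-furyl member, C7-C4 is further along than C2-O8. C7-C4 is further along than C2-O8 at the transition state of the acetyl member. Where on the path does each one stand? The transition state of the 2-furyl member is early, and the transition state of the acetyl member is central.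

Charges next. I look at the two atoms of the C2-O8 bond. The charge on C2 at the transition state of the 2-furyl member, -0.04 e, is more positive than that at the transition state of the acetyl member, -0.07 e. The charge on O8 at the transition state of the 2-furyl member, -0.52 e, is more negative than that at the transition state of the acetyl member, -0.49 e. The atoms of the other new bond get the same look. The two members are about the same in the charge on C7 and the charge on C4, all at the transition state.

Then the end of the step. Both members close the ring of six atoms. The reaction energy in electronic energy between the separate, relaxed molecules of the two sides at ωB97M-V/def2-TZVP//B3LYP-D3(BJ)/def2-SVP in the gas phase for the acetyl member, -28.8 kcal/mol, is lower than that for the 2-furyl member, -27.7 kcal/mol.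

I look at the two barriers again. The barrier in electronic energy above the separated molecules at B3LYP-D3(BJ)/def2-SVP in the gas phase for the 2-furyl member, 10.6 kcal/mol, is lower than that for the acetyl member, 12.5 kcal/mol.

Does the barrier go with the C2-O8 distance at the transition state?

In this pair the lower barrier in electronic energy above the separated molecules at ωB97M-V/def2-TZVP//B3LYP-D3(BJ)/def2-SVP in the gas phase goes with the longer C2-O8 distance at the transition state.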